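`C/[N:9]=[C:1](/N)[C@H:2](C)[C:3](C)=O`

A methyl group sits on N9 and an amino group on C1, the two ends of the carbon-nitrogen double bond of an amidine. Next to C1 stands C2, which bears a methyl group, a hydrogen and the acetyl group, whose carbonyl carbon is C3. The reaction as drawn is `C/[N:9]=[C:1](/N)[C@H:2](C)[C:3](C)=O>>C[N:9]1[C@:1](N)([C:3](C)=O)[C@H:2]1C`. The class of this step gathers steps that start from one molecule, drawn from a public data set and recomputed alike, in each of which, as here, a carbon-carbon bond forms, a carbon-nitrogen bond forms, a carbon-carbon bond breaks and a carbon-nitrogen double bond becomes a single bond. Membership goes by the changing bonds and by which of them share an atom, not by what else the molecule bears; the largest member has 10 non-hydrogen atoms.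

Which bonds change, and between which atoms? The acetyl carbon C3 is bonded to C2 in the reactant and to C1 in the product: C2-C3 breaks and C1-C3 forms. N9 gains a bond to C2, so C2-N9 forms, and C1-N9 drops to a single bond. At the saddle point the reacting atoms C1, C2, C3 and N9 form a ring of four atoms.

What is new in the product `C[N:9]1[C@:1](N)([C:3](C)=O)[C@H:2]1C`? It holds a three-membered ring of N9, C1 and C2, an aziridine. C1, now a stereocentre, bears the amino group and the acetyl group outside the ring, C2 holds its methyl group and hydrogen there, and N9 its methyl group.

Both barriers are electronic energies in the gas phase, counted from the minimum at the reactant end of the path, on geometries from B3LYP-D3(BJ)/def2-SVP. This step's barrier is 91.4 kcal/mol at B3LYP/def2-SVP and 91.6 kcal/mol at B3LYP-D3(BJ)/def2-SVP: it moves by +0.2 kcal/mol. In its class, 101 steps computed alike, the same change comes to -0.6 kcal/mol in the median and to between -1.7 kcal/mol and 0.0 kcal/mol in eight of ten: this step lies over the upper end of that span. Here the allowance outweighs the class's median move, -0.6 kcal/mol; for a next step computed alike expect the barrier at B3LYP-D3(BJ)/def2-SVP within 1.1 kcal/mol of its barrier at B3LYP/def2-SVP plus the class's median: it held in eight of ten or more of these steps. If nothing is added, this step's barrier at B3LYP/def2-SVP is 0.2 kcal/mol off the one at B3LYP-D3(BJ)/def2-SVP; with the median added the sum reads 90.8 kcal/mol and misses by 0.8 kcal/mol: within the allowance; on this step the median added makes the miss larger, not smaller; the allowance is the greater distance from the median to an end of the span, so a step past the end nearer the median may still lie within it. This step is itself among the 101 steps counted.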